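`c1(Nc2c(c[c:1]([CH3:7])[c:3]([cH:8]2)-[c:6]2[cH:2]ccc[c:4]2[CH3:10])OC)nc(C[C@@H](CO)OC)cs1`

I see two benzene rings joined by one single bond, C3-C6, in compound P, `c1(Nc2c(c[c:1]([CH3:7])[c:3]([cH:8]2)-[c:6]2[cH:2]ccc[c:4]2[CH3:10])OC)nc(C[C@@H](CO)OC)cs1`. One ring also carries a methoxy group and an amino link to a thiazole ring with a side chain. Then I turn to compound Q, `C(NC(=O)Nc1cc(cc(Cl)c1)Cl)c1c[c:11]([CH3:16])[c:14](-[c:15]2[cH:12]n(n[c:13]2C)C)[cH:18]n1`. There a pyridine ring and a pyrazole ring meet at C14-C15, and the pyridine ring holds a urea arm ending in a dichlorophenyl ring. The step, each time, is a rotation around the bond linking two aromatic rings, through the plane. I take all my numbers from one source. Both geometries and energies rest on the neural network potential OrbMol v2. First I compare the axes. Each ring in both drawings has one methyl group and one hydrogen flanking its bond. The difference sits in the rings themselves: compound Q has a pyrazole ring where compound P has a benzene ring.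

Now I walk compound P over the top. Next to the axis of compound P, C4 bears a methyl group, C2 bears a hydrogen, C1 bears a methyl group and C8 bears a hydrogen. Going through the plane brings C1 of compound P past C2 and C8 past C4. Each edge puts a methyl group against a hydrogen. The twist about C3-C6 of compound P reads 3° at the saddle, against about 85° at the start and about 85° at the end. At the saddle point C3-C6 of compound P comes to 1.51 Å; it is 1.49 Å at the start and 1.49 Å at the end. On the edge where C1 of compound P faces C2, the closest contact at the transition state is H7···H2 at 1.90 Å. Where C8 of compound P passes C4, the nearest approach is H8···H10 at 1.80 Å. What does that passage cost? The measure is gas-phase electronic energy, from the starting form. I find a barrier of 20.2 kcal/mol for compound P. Each barrier comes from one starting conformer only. End minus start of compound P is 0.3 kcal/mol, too little to call one the lower. I note how many paths I have. A single transition state was computed for each molecule, and more may exist.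

Now compound Q takes the same route. Of the four atoms beside the axis of compound Q, C18 bears a hydrogen, C11 bears a methyl group, C12 bears a hydrogen and C13 bears a methyl group. Going through the plane brings C11 of compound Q past C12 and C18 past C13. Again a methyl group meets a hydrogen on each edge. The angle between the two ring planes of compound Q goes from about 50° at the start to 0° at the saddle point and to about 50° at the end. Where C11 of compound Q passes C12, H16···H12 closes to 2.11 Å in the transition structure. Its energy profile gives a climb of 3.6 kcal/mol to the saddle point for compound Q. End minus start of compound Q is 0.0 kcal/mol, too little to call one the lower. One word on the source. The potential aims to copy ωB97M-V with def2-TZVPD. Now I set the two side by side. The barrier of compound P is 16.6 kcal/mol higher than that of compound Q. I keep the whole skeletons in view. These molecules differ in more than the groups next to the axis.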